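Straight off the drawing, `FC(F)[CH2:1][OH:9].C1CC[C:7](=[O:8])C1>>FC(F)[CH:1]=[O:9].C1CC[CH:7]([OH:8])C1`: C1 is a methylene carbon bearing the hydroxyl oxygen O9 and a difluoromethyl group, and its two hydrogens include the named H1; H9 is the hydroxyl hydrogen on O9. The step drawn here, read from left to right, is an uncatalysed transfer of two hydrogens from an alcohol to a carbonyl group.

The alcohol is `[OH:9][CH2:1]C(F)F`, with both fluorines on the carbon next to C1 and none on C1 itself. The carbonyl partner is `[O:8]=[C:7]1CCCC1`, cyclopentanone, a five-membered ring of carbons with one ketone group. Its carbonyl carbon C7 is a ring atom, double-bonded to O8 and flanked by two ring methylene groups. C7 bears no hydrogen as drawn, and neither ring neighbour carries a substituent. Nothing else is in the drawing: no metal, no acid or base, no third molecule.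

Six bonds change. On the alcohol side, H1-C1 breaks and O9-H9 breaks, so C1 and O9 each give up one hydrogen. On the ketone side, H1-C7 forms and H9-O8 forms: the hydrogen from carbon goes to carbon, and the hydrogen from oxygen goes to oxygen. C1-O9 rises to a double bond, and C7-O8 drops to a single bond.

What is new on the right: `[O:9]=[CH:1]C(F)F` is an aldehyde, with C1 now bearing a double bond to O9, one hydrogen and the difluoromethyl group, and `[OH:8][CH:7]1CCCC1` is cyclopentanol, with C7 bearing the former H1 and the hydroxyl group made of O8 and the former H9.

The geometries come from B3LYP-D3(BJ)/def2-SVP; the barriers, electronic energies in the gas phase, count from the separated molecules. This step's barrier reads 25.0 kcal/mol at B3LYP-D3(BJ)/def2-SVP and 35.4 kcal/mol at ωB97M-V/def2-TZVP, a move by +10.4 kcal/mol. That move has a median of +9.0 kcal/mol in its class (38 steps computed alike) and runs from +8.6 kcal/mol to +10.0 kcal/mol in eight of ten: this step lies over the upper end of that span. Add the class's median to a barrier at B3LYP-D3(BJ)/def2-SVP: in eight of ten or more of these steps the sum lay within 1.0 kcal/mol of the barrier at ωB97M-V/def2-TZVP; on a next step of the class allow for as much. For this step the sum did not come within the allowance: 34.0 kcal/mol, 1.4 kcal/mol from its barrier at ωB97M-V/def2-TZVP.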